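A: The problem as it is set. Take the reaction `C[C:5](=O)/[CH:8]=[CH:1]\[OH:3]>>C[C:5](=O)[OH:3].[CH:1]#[CH:8]`, in which one molecule gives two. How high is the barrier, and what is the reaction energy?

The RGD1 data set gives the saddle point and the energies: electronic energies at B3LYP-D3/TZVP in the gas phase, each side as the set optimised it, each molecule on its own. Ours, on the set's geometries, are the bond orders (Wiberg, IAO basis) and the IAO charges, at B3LYP-D3(BJ)/def2-SVP. The set assigned the saddle point to this reaction with a trained classifier, and it reports no path followed from it at a DFT level.

B: Which bonds change?

A: Read the drawn structures. The hydroxyl oxygen O3 sits on C1 in the reactant and on the acyl carbon C5 in the product. C5-O3 forms, C1-O3 breaks and C5-C8 breaks. In the products C1 and C8 are joined by a triple bond. The reacting atoms C5, C8, C1 and O3 form a ring of four atoms at the transition state.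

B: What would one say about the height from the structures alone?

A: The forecaster reasoned that two strong bonds to unsaturated carbons have to be given up. It reasoned that the vinyl carbon-oxygen bond is strengthened by conjugation with the carbonyl group. The small ring was expected to have an unfavourable orbital arrangement. The forecaster thought that the electrophilic acyl carbon could accept an oxygen lone pair, which should bring the barrier down slightly.

B: And the geometry?

A: The forecaster expected C1-O3 to be stretched a good deal beyond an enol length, since it judged a vinyl-cation-like carbon poor at keeping partial bonds. Attack at the acyl carbon should be advanced, so C5-O3 was expected to be the shorter of the two.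

B: Now the energies.

A: The calculation finds a 91.9 kcal/mol barrier above the reactant. On that height: the blind forecast of 95.0 kcal/mol for the barrier was 3.1 kcal/mol too high.

B: And the two sides against each other?

A: The products come with a reaction energy that comes to 41.8 kcal/mol. For the way back there is a reverse barrier above the separate products that comes to 50.1 kcal/mol.

B: How do the three bonds of the ring look at the saddle point?

A: The optimised structure has 1.63 Å for C5-O3 and 1.93 Å for C5-C8 and 1.92 Å for C1-O3 at the transition state. The forecast of 1.65 Å for C5-O3 was 0.02 Å too long, which counts as a hit. As for the oxygen's other contact, the forecast of 1.90 Å for C1-O3 was 0.02 Å too short, which counts as a hit.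

B: How far has each bond order come?

A: In shares of the change: C5-O3 has made 57% of its change in bond order, and C5-C8 has made 61% of its change in bond order. For the third bond, C1-O3 has made 68% of its change in bond order.

In short: a barrier of 91.9 kcal/mol above the reactant at B3LYP-D3/TZVP; a reaction energy of 41.8 kcal/mol at B3LYP-D3/TZVP.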